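What barrier does the step `COC(OC)[N+:8]([B-:5](F)(F)[CH2:4][CH:7]=[CH2:1])=[CH2:6]>>COC(OC)[N:8]([B:5](F)F)[CH2:6][CH2:1][CH:7]=[CH2:4]` have, and what does it say for a next step of its class? In the reactant, boron B5 bears two fluorine atoms, nitrogen N8 and the methylene carbon C4 of the allyl group, and it carries the formal negative charge. N8 carries the formal positive charge; it bears the dimethoxymethyl group and is double-bonded to the methylene carbon C6. The allyl group runs from C4 through the methine carbon C7 to the methylene end C1, and the double bond joins C7 and C1. The step drawn here, read from left to right, is a transfer of the allyl group from boron to the imine carbon within the adduct of an allylborane with an imine, over a ring of six, giving an aminoborane. C1-C6 forms and C4-B5 breaks. C1-C7 drops to a single bond, C7-C4 rises to a double bond, and N8-C6 drops to a single bond. The product `[CH2:4]=[CH:7][CH2:1][CH2:6][N:8]([B:5](F)F)C(OC)OC` carries no formal charges: C6 now bears C1, C4 is the methylene end of the new double bond, and B5 bears its two fluorine atoms and N8. At the saddle point the six atoms C1, C7, C4, B5, N8 and C6 form a ring in boat form. The geometries come from B3LYP-D3(BJ)/def2-SVP; the barriers, electronic energies in the gas phase, count from the reactant at its lowest located minimum. +1.5 kcal/mol: by so much this step's barrier moves from B3LYP-D3(BJ)/def2-SVP, 9.8 kcal/mol, to B3LYP-D3(BJ)/def2-TZVP, 11.3 kcal/mol. The 192 steps of its class computed alike show +1.4 kcal/mol in the median for that change, eight of ten between +1.0 kcal/mol and +1.9 kcal/mol: this step lies inside that span. Take what B3LYP-D3(BJ)/def2-SVP gives for the barrier of a next step computed alike, add the class's median, and the result estimates the B3LYP-D3(BJ)/def2-TZVP barrier within an allowance of 0.5 kcal/mol: for eight of ten or more of the counted steps the allowance was enough. The bare distance between this step's two barriers is 1.5 kcal/mol; counting the median in, the sum is 11.2 kcal/mol, the distance 0.1 kcal/mol: within the allowance. This step belongs to the 192 steps counted.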